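Take the reaction as drawn and read off which groups sit on the reacting atoms: `[CH3:3][OH:1].CCC[C@@H](C)[CH:6]=[O:2]>>[CH2:3]=[O:1].CCC[C@@H](C)[CH2:6][OH:2]`. As drawn, from left to right, this step is an uncatalysed transfer of two hydrogens from an alcohol to a carbonyl group. What gives up the hydrogens? Methanol, `[CH3:3][OH:1]`, whose C3 carries three hydrogens, H3 among them, and whose O1 carries H1. What takes them up? The aldehyde `CCC[C@@H](C)[CH:6]=[O:2]`, whose carbonyl carbon C6 carries one hydrogen and is bonded to a stereocentre bearing a methyl group and a propyl group. Which bonds change? You see H3 pass from C3 to C6: H3-C3 breaks and H3-C6 forms. You see H1 pass from O1 to O2: O1-H1 breaks and H1-O2 forms. C3-O1 rises to a double bond, giving formaldehyde, `[CH2:3]=[O:1]`. C6-O2 drops to a single bond, giving the alcohol `CCC[C@@H](C)[CH2:6][OH:2]`, in which C6 carries two hydrogens and O2 carries the former H1. Every structure stays as optimised in the gas phase; a solvent model changes the energy alone; one level serves throughout, B3LYP-D3(BJ)/def2-SVP, and the energies are electronic; each barrier stands above the separated molecules. This step's barrier stands at 22.2 kcal/mol in the gas phase and at 23.6 kcal/mol in a conductor-like polarizable continuum model of toluene: the change of medium shifts the barrier by +1.4 kcal/mol. Looking at all 249 counted steps of this class, the median shift of the barrier is +1.4 kcal/mol; eight of ten lie between +1.0 kcal/mol and +1.7 kcal/mol; this step is one of the counted; it lies within that span. If a further step of this class is in question, to get the barrier in the conductor-like model of toluene, add 1.4 kcal/mol to the one in the gas phase; the margin that goes with the estimate is 0.4 kcal/mol, the farthest that the span runs from its median; the margin takes up the spread of the shift: how near a continuum model comes to a real solvent is another matter. Put to this step, the rule gives 22.2 kcal/mol plus 1.4 kcal/mol, or 23.6 kcal/mol: to the tenth the barrier computed in the conductor-like model of toluene; without the 1.4 kcal/mol of the rule the gap is 1.4 kcal/mol. On the same geometries the more reliable ωB97M-V/def2-TZVP gives this step a gas-phase barrier of 30.8 kcal/mol.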